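At the reactant end of the path stands one five-membered ring, `CC(=O)[C:5]1=[C:10](C(C)(C)C)[O:3][C:9](=[O:4])[C:2]1=[O:1]`. Its ring atoms are C5, C10, O3, C9 and C2. C5 carries the acetyl group and is joined by a double bond to C10. C10 carries the tert-butyl group and is joined to the ring oxygen O3. O3 is joined to C9, a carbonyl carbon with its oxygen O4. C9 is joined to C2, a second carbonyl carbon with its oxygen O1, and C2 closes the ring to C5. The step as drawn is `CC(=O)[C:5]1=[C:10](C(C)(C)C)[O:3][C:9](=[O:4])[C:2]1=[O:1]>>CC(=O)[C:5]([C:10](C(C)(C)C)=[O:3])=[C:2]=[O:1].[C-:9]#[O+:4]`. The step drawn here, read from left to right, is a loss of carbon monoxide from a furan-2,3-dione to an alpha-oxoketene.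

What must change can be read from the two sides of that arrow. On the right stand two molecules, an open chain and carbon monoxide. The ring carbon C9 leaves with O4, so two ring bonds break: O3-C9 and C9-C2. C9-O4 rises to a triple bond. The remaining atoms form the open chain. O3 stays on C10, and O3-C10 rises to a double bond, a ketone carbonyl next to the tert-butyl group. C5-C10 drops to a single bond. C2-C5 rises to a double bond, and C2, still bearing O1, becomes the central carbon of the ketene. C5 keeps the acetyl group.

What is there to look at along the path? Barriers are counted from the minimum at the reactant end of the path; unless something else is named they are given in electronic energy, in the gas phase, at B3LYP-D3(BJ)/def2-SVP. The bond orders are of Wiberg's kind, in the IAO basis. The atom to watch is C9, and with it the lengths and bond orders of its two ring bonds, the links to O3 and to C2. 3% into the stretch of the path in which the bonds change, the electronic energy at B3LYP-D3(BJ)/def2-SVP in the gas phase stands at 8.4 kcal/mol above the minimum at the reactant end of the path; O3-C9 is 1.49 Å long (bond order 0.84), C9-C2 is 1.61 Å long (0.84).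

The next thing to look for is the top of the climb. Where on the path does the transition state lie? The transition state lies at 52% of the stretch of the path in which the bonds change. Judged by how far the bond changes have come, the transition state is late.

How high does that saddle point stand? The calculation gives a 33.2 kcal/mol barrier in electronic energy above the minimum at the reactant end of the path at B3LYP-D3(BJ)/def2-SVP in the gas phase. Beside it stands a 31.7 kcal/mol barrier in electronic energy above the minimum at the reactant end of the path at ωB97M-V/def2-TZVP//B3LYP-D3(BJ)/def2-SVP in the gas phase.

The two ring bonds at C9 are still to be compared with each other. Do they change together or one after the other? The path has a single stage. As for the sequence, along the path O3-C9 changes before C9-C2. O3-C9 reaches half of its change at 26% of the stretch of the path in which the bonds change, and C9-C2 reaches half of its change at 44% of that stretch.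

What is left of the two links to C9 on the product side of the transition state? Attention returns to the same pair of lengths and bond orders. 76% into the stretch of the path in which the bonds change, the electronic energy at B3LYP-D3(BJ)/def2-SVP in the gas phase stands at 31.3 kcal/mol above the minimum at the reactant end of the path; O3-C9 is 2.31 Å long (bond order 0.11), C9-C2 is 2.41 Å long (0.13). The point at 76% of that stretch is not the path's end: its energy stands 11.7 kcal/mol above the minimum at the product end of the path. The step as drawn carries a 19.6 kcal/mol reaction energy in electronic energy between the minima at the two ends of the path at B3LYP-D3(BJ)/def2-SVP in the gas phase. With the geometries unchanged, a better level, ωB97M-V/def2-TZVP, gives this step a reaction energy of +12.1 kcal/mol.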